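Look at the groups on the reacting atoms in the reaction as drawn, `C/[N:9]=[C:3](\C)[O:7][C:5](=O)C(F)F>>C[N:9]([C:3](C)=[O:7])[C:5](=O)C(F)F`. As drawn, from left to right, this step is a Mumm rearrangement. What does the left side hold? You have one open-chain molecule, an isoimide. N9 carries a methyl group and is doubly bonded to C3. C3 carries a methyl group of its own and a single bond to O7. O7 is bonded in turn to C5, a carbonyl carbon that bears a difluoromethyl group. And the right side? You have one open-chain molecule again, an imide, with N9 bonded to three carbons: its methyl carbon, C3 and C5. C3 and C5 are both carbonyl carbons, and O7 is the oxygen of the carbonyl at C3. Count the atoms and you find the same set on both sides: the two molecules are isomers. Which bonds differ between the two sides? N9-C5 is the new bond, and O7-C5 is lost. C5 passes from O7 to N9, taking its carbonyl oxygen and its difluoromethyl group along. What happens at C3? C3-O7 rises to a double bond, and C3-N9 drops to a single bond. Each reaction energy is taken between the reactant and the product, each at its lowest located minimum; all energies are electronic energies in the gas phase; one set of geometries, optimised at B3LYP-D3(BJ)/def2-SVP, serves both levels. The reaction energy of this step is -20.5 kcal/mol at B3LYP-D3(BJ)/def2-SVP, -17.2 kcal/mol at ωB97M-V/def2-TZVP, a shift of +3.3 kcal/mol. In this class, with 147 steps counted, the same change of level shifts the reaction energy by +2.3 kcal/mol in the median, by +1.5 kcal/mol to +3.1 kcal/mol in eight of ten; among those counted, this step lies over that span. Given a further step of the class, the reaction energy at ωB97M-V/def2-TZVP is estimated as the one at B3LYP-D3(BJ)/def2-SVP plus 2.3 kcal/mol, with a margin of 0.8 kcal/mol, that span's farthest reach from its median; the margin is on the shift between the two levels alone, not on how accurate either level is. Applied to this step, the rule turns -20.5 kcal/mol into -18.2 kcal/mol (plus 2.3 kcal/mol); at ωB97M-V/def2-TZVP the calculation gives -17.2 kcal/mol, 1.0 kcal/mol away, outside the margin.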